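We begin with the ring of the reacting atoms at the saddle point of `C/[CH:1]=[N+:4](/C)[O-:9].CO/[CH:2]=[CH:5]/C#N>>CO[C@@H:2]1[C@@H:1](C)[N:4](C)[O:9][C@H:5]1C#N`: five atoms, with C1, N4 and O9 from one molecule and C2 and C5 from the other. As drawn, from left to right, this step is a 1,3-dipolar cycloaddition of a nitrone to an alkene.

On the left, C1 carries a methyl group and is double-bonded to N4. N4 has a positive formal charge and a methyl group of its own, and it is bonded to O9, which has a negative formal charge. In the partner, C2 carries a methoxy group, C5 carries a cyano group, and the two are joined by a double bond. Reading across the arrow, two bonds form, C1-C2 and O9-C5. C1-N4 and C2-C5 each drop to a single bond. The saddle point we have is the exo one, with the cyano group as the reference group.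

We locate the saddle point and the minima on both sides by optimising at B3LYP-D3(BJ)/def2-SVP. Every other level we bring in is a single point on those structures. Let us put the open questions on the board. How high is the barrier at each level? What is the reaction energy at each? How far do the numbers differ from one level to another?

Unless something else is named, an energy here is an electronic energy at B3LYP-D3(BJ)/def2-SVP in the gas phase and a barrier is counted from the separated molecules. Reaching the saddle point takes a 12.8 kcal/mol barrier above the separated molecules, in electronic energy at B3LYP-D3(BJ)/def2-SVP in the gas phase. Turning to the single points, we write down an 18.9 kcal/mol barrier above the separated molecules, in electronic energy at B3LYP-D3(BJ)/def2-TZVP//B3LYP-D3(BJ)/def2-SVP in the gas phase. Beneath it goes a 14.8 kcal/mol barrier above the separated molecules, in electronic energy at M06-2X/6-31G(d)//B3LYP-D3(BJ)/def2-SVP in the gas phase. The entry under that is an 18.0 kcal/mol barrier above the separated molecules, in electronic energy at M06-2X/6-311+G(d,p)//B3LYP-D3(BJ)/def2-SVP in the gas phase.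

Now the two ends of the arrow, in the same order. For the optimised level we note a -18.0 kcal/mol reaction energy between the separate, relaxed molecules of the two sides, in electronic energy at B3LYP-D3(BJ)/def2-SVP in the gas phase. Its neighbour on the board is a -11.7 kcal/mol reaction energy between the separate, relaxed molecules of the two sides, in electronic energy at B3LYP-D3(BJ)/def2-TZVP//B3LYP-D3(BJ)/def2-SVP in the gas phase. Beneath it we enter a -28.2 kcal/mol reaction energy between the separate, relaxed molecules of the two sides, in electronic energy at M06-2X/6-31G(d)//B3LYP-D3(BJ)/def2-SVP in the gas phase. The list of reaction energies closes with a -23.5 kcal/mol reaction energy between the separate, relaxed molecules of the two sides, in electronic energy at M06-2X/6-311+G(d,p)//B3LYP-D3(BJ)/def2-SVP in the gas phase.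

That leaves the distance of each barrier from the one at the level of the optimisation, and we keep to the same order once more. From B3LYP-D3(BJ)/def2-SVP to B3LYP-D3(BJ)/def2-TZVP//B3LYP-D3(BJ)/def2-SVP the barrier, counted from the separated molecules, rises by 6.1 kcal/mol; both barriers are in electronic energy in the gas phase. On the line below, from B3LYP-D3(BJ)/def2-SVP to M06-2X/6-31G(d)//B3LYP-D3(BJ)/def2-SVP the barrier, counted from the separated molecules, rises by 2.0 kcal/mol; both barriers are in electronic energy in the gas phase. And on the line beneath that, from B3LYP-D3(BJ)/def2-SVP to M06-2X/6-311+G(d,p)//B3LYP-D3(BJ)/def2-SVP the barrier, counted from the separated molecules, rises by 5.2 kcal/mol; both barriers are in electronic energy in the gas phase.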